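Groups at the reacting atoms, straight from the drawing in `C[C:6](=[O:4])[CH:2]=[C:7]=[O:8].CS[C:9]#[CH:3]>>CS[c:9]1[c:7](=[O:8])[cH:2][c:6](C)[o:4][cH:3]1`: C6 is a ketone carbon carrying a methyl group and the oxygen O4, C2 next to it carries one hydrogen, and C7 is the ketene carbon, double-bonded to C2 and to O8. On the other molecule, C9 carries a methylthio group through sulfur, and C3 is the alkyne end with one hydrogen. The step drawn here, read from left to right, is a [4+2] cycloaddition of an alpha-oxoketene with an alkyne to a 4H-pyran-4-one.

Note to self on the pieces: the four-atom part is the chain O4, C6, C2, C7 of `C[C:6](=[O:4])[CH:2]=[C:7]=[O:8]`, running from the ketone oxygen to the ketene carbon. The two-atom part is the alkyne pair C3 and C9 of `[CH:3]#[C:9]SC`. Two bonds form, both between the molecules: O4-C3 joins the ketone oxygen to the alkyne end that bears the hydrogen, and C7-C9 joins the ketene carbon to the alkyne carbon that bears the methylthio group. Inside the chain the drawn bonds shift. O4-C6 drops to a single bond, from the ketone double bond. C6-C2, single in the reactant, rises to a double bond. C2-C7 drops to a single bond, from the ketene double bond. On the alkyne side, C3-C9 goes from triple to double. Nothing breaks outright as drawn, and no hydrogen moves: C2 and C3 each keep theirs.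

What is new in `CS[c:9]1[cH:3][o:4][c:6](C)[cH:2][c:7]1=[O:8]` is a six-membered ring of five carbons and the oxygen O4. The ring ketone is at C7, with O8 on it, the methylthio group is on the neighbouring C9, and the methyl group is on C6.

The geometries come from B3LYP-D3(BJ)/def2-SVP; the barriers, electronic energies in the gas phase, count from the separated molecules. 21.0 kcal/mol at B3LYP/def2-SVP, 14.9 kcal/mol at B3LYP-D3(BJ)/def2-SVP: this step's barrier moves by -6.1 kcal/mol between the two. The 47 steps of its class computed alike show -5.9 kcal/mol in the median for that change, eight of ten between -7.9 kcal/mol and -5.5 kcal/mol: this step lies inside that span. The barrier at B3LYP/def2-SVP with the class's median added came within 2.0 kcal/mol of the barrier at B3LYP-D3(BJ)/def2-SVP in eight of ten or more of these steps: allow for as much on a next step of the class. For this step too the sum came within the allowance: 15.1 kcal/mol, 0.2 kcal/mol from its barrier at B3LYP-D3(BJ)/def2-SVP. With the geometries unchanged, a better level, ωB97M-V/def2-TZVP, gives this step a barrier of 23.1 kcal/mol.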